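`COC(=O)[N:5]=[N+:2]=[N-:8].COC(=O)C[C:7]#[C:1]C`

Let us look first at what sits on the reacting atoms. On the azide, N5 carries the ester group and N8 is the terminal nitrogen; on the triple bond, C7 carries a methylene bearing an ester group and C1 carries a methyl group. We write the step out in full: `COC(=O)[N:5]=[N+:2]=[N-:8].COC(=O)C[C:7]#[C:1]C>>COC(=O)C[c:7]1[n:5](C(=O)OC)[n:2][n:8][c:1]1C`. As drawn, from left to right, this step is a 1,3-dipolar cycloaddition of an azide to an alkyne. Two bonds form, N5-C7 and N8-C1. The product holds a five-membered ring.

How high should the climb be? The forecaster reasoned that the ester on N5 would pull electron density out of the azide. It reasoned that the alkyne would donate into the azide. The forecaster expected a cost from the substituents on both alkyne carbons, since they would have to twist out of the line of the triple bond. The forecaster concluded that the barrier would lie somewhat below that of a plain alkyl azide with an internal alkyne. For the overall change, one would expect a strongly exothermic step, since a triple bond and an azide would become a ring with new sigma bonds. The forecaster thought the ester group on the ring nitrogen would reduce that gain slightly.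

Now we need a convention: energies are given in electronic energy at ωB97M-V/def2-TZVP//B3LYP-D3(BJ)/def2-SVP in the gas phase and a barrier is counted from the separated molecules, unless something else is named. The calculation arrives at an 18.8 kcal/mol barrier above the separated molecules, in electronic energy at ωB97M-V/def2-TZVP//B3LYP-D3(BJ)/def2-SVP in the gas phase. The blind forecast of 26.0 kcal/mol for the barrier in electronic energy above the separated molecules at ωB97M-V/def2-TZVP//B3LYP-D3(BJ)/def2-SVP in the gas phase lies 7.2 kcal/mol over the calculated value.

We can quote this same saddle point in other kinds of energy. The first correction brings us to a 19.7 kcal/mol barrier above the separated molecules, in electronic energy with zero-point energy at ωB97M-V/def2-TZVP//B3LYP-D3(BJ)/def2-SVP in the gas phase. The enthalpy of activation is the enthalpy difference between the transition state and the starting molecules, which takes in the electronic energy, the zero-point and thermal terms, and a pressure-volume term. For this quantity we write a 19.1 kcal/mol barrier above the separated molecules, in enthalpy at ωB97M-V/def2-TZVP//B3LYP-D3(BJ)/def2-SVP in the gas phase. Free energy brings us to a 33.9 kcal/mol barrier above the separated molecules, in free energy (harmonic, 1 atm) at ωB97M-V/def2-TZVP//B3LYP-D3(BJ)/def2-SVP in the gas phase. The treatment of the low modes gives a 34.1 kcal/mol barrier above the separated molecules, in free energy (low modes after Grimme, 1 atm) at ωB97M-V/def2-TZVP//B3LYP-D3(BJ)/def2-SVP in the gas phase. The standard state comes next, with a 32.0 kcal/mol barrier above the separated molecules, in free energy (harmonic, 1 M) at ωB97M-V/def2-TZVP//B3LYP-D3(BJ)/def2-SVP in the gas phase. Our last entry on the board is a 32.2 kcal/mol barrier above the separated molecules, in free energy (low modes after Grimme, 1 M) at ωB97M-V/def2-TZVP//B3LYP-D3(BJ)/def2-SVP in the gas phase.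

Where does the step lead? The path delivers a -60.9 kcal/mol reaction energy between the minima at the two ends of the path, in electronic energy at ωB97M-V/def2-TZVP//B3LYP-D3(BJ)/def2-SVP in the gas phase. The same path shows a -58.0 kcal/mol reaction energy between the minima at the two ends of the path, in electronic energy at B3LYP-D3(BJ)/def2-SVP in the gas phase. The two sides show a -68.5 kcal/mol reaction energy between the separate, relaxed molecules of the two sides, in electronic energy at ωB97M-V/def2-TZVP//B3LYP-D3(BJ)/def2-SVP in the gas phase. The blind forecast of -57.0 kcal/mol for the reaction energy in electronic energy between the separate, relaxed molecules of the two sides at ωB97M-V/def2-TZVP//B3LYP-D3(BJ)/def2-SVP in the gas phase lies 11.5 kcal/mol over the calculated value.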